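In `N#CC[N:4]=[N+:7]=[N-:5].N#C[C:6]#[CH:9]>>N#CC[n:4]1[n:7][n:5][cH:9][c:6]1C#N`, two bonds have to be made, N4-C6 and N5-C9, and none has to be broken. The step drawn here, read from left to right, is a 1,3-dipolar cycloaddition of an azide to an alkyne. The azide `N#CC[N:4]=[N+:7]=[N-:5]` is a chain of three nitrogen atoms, N4, N7 and N5, with a formal positive charge on the middle atom N7 and a formal negative charge on the end atom N5. N4 carries a cyanomethyl group, bonded through its methylene carbon, and N5 has no substituent. The alkyne `[CH:9]#[C:6]C#N` is cyanoacetylene: C6 carries a cyano group, C9 carries a hydrogen, and C6-C9 is the triple bond between them. The product `N#CC[n:4]1[n:7][n:5][cH:9][c:6]1C#N` is one neutral molecule, a triazole. Its ring has five atoms, three of them nitrogen and two of them carbon. The new bond N4-C6 joins the nitrogen bearing the cyanomethyl group to the carbon bearing the cyano group, and these two groups stand on neighbouring ring atoms. The new bond N5-C9 joins the unsubstituted end nitrogen to the carbon bearing the hydrogen. C6-C9, triple in the alkyne, is a ring bond in the product. The energies are electronic, in the gas phase; each reaction energy is taken between the separate, relaxed molecules of the two sides; the geometries come from B3LYP-D3(BJ)/def2-SVP and stay the same at both levels. This step's reaction energy reads -68.4 kcal/mol at M06-2X/def2-TZVP and -71.8 kcal/mol at ωB97M-V/def2-TZVP: a shift of -3.4 kcal/mol. For this class (427 counted steps), the shift has a median of -3.5 kcal/mol, eight of ten from -4.5 kcal/mol to -3.1 kcal/mol; this step is among those counted and lies inside that span. With a further step of this class in hand, the estimate of the reaction energy at ωB97M-V/def2-TZVP is the value at M06-2X/def2-TZVP less 3.5 kcal/mol, give or take 1.0 kcal/mol, as far as that span reaches from the median; the margin is on the shift between the two levels alone, not on how accurate either level is. This step by the rule: -68.4 kcal/mol less 3.5 kcal/mol comes to -71.9 kcal/mol; the value computed at ωB97M-V/def2-TZVP is -71.8 kcal/mol; the two values lie 0.1 kcal/mol apart, inside the margin.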